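A: How high is the barrier for `FC(F)(F)[N+:4](=[O:9])[O-:1].C[CH:2]=[CH2:3]>>C[C@@H:2]1[O:1][N:4](C(F)(F)F)[O:9][CH2:3]1`, and what has to change in the bonds on the way there?

B: Two new bonds have to form, O9-C3 and O1-C2. No bond breaks outright. O9-N4 is drawn as a double bond in the nitro group of the reactant, and in the product it drops to a single bond. C3-C2 is the double bond of propene, and it also drops to a single bond. N4-O1 is drawn single on both sides, with a negative charge on O1 and a positive charge on N4 in the reactant. Both formal charges are gone in the product.

Now look at the partners one at a time. In `[O:9]=[N+:4]([O-:1])C(F)(F)F`, N4 carries the trifluoromethyl group and the two oxygens, which gives a chain of three atoms, O9, N4 and O1, with an oxygen at each end. In `[CH2:3]=[CH:2]C`, C3 is the methylene end of the double bond, and C2 carries the methyl group and one hydrogen. Each end of the chain meets one end of the double bond: O9 goes to C3, and O1 goes to C2.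

Read around the product `C[C@H:2]1[CH2:3][O:9][N:4](C(F)(F)F)[O:1]1` and the atoms run C2, O1, N4, O9, C3 and back to C2, a five-membered ring in which both oxygens are bonded to N4. N4 now has three single bonds, to O1, to O9 and to the carbon of the trifluoromethyl group. C2 keeps its methyl group and is a stereocentre in the product, and C3 is a methylene group bonded to O9.

All of this happens in one reaction step, over one saddle point. At that saddle point the reacting atoms form a ring of five atoms, and the shape is exo. Now to the height of that saddle point.

Energies are electronic, at B3LYP-D3(BJ)/def2-SVP; the barrier is counted from the complex of the two partners; each number in a solvent rests on single points at the gas-phase geometries and is set against the gas phase; 0.5 kcal/mol or less counts as about the same. The calculation finds a barrier of 20.2 kcal/mol in the gas phase for this step. Acetonitrile lowers the barrier by 0.8 kcal/mol in the conductor-like model and lowers it by 1.0 kcal/mol in SMD. Toluene lowers the barrier by 0.4 kcal/mol in the conductor-like model and lowers it by 0.1 kcal/mol in SMD: both count as about the same as in the gas phase. Between the two solvents in the conductor-like model the barrier differs by 0.4 kcal/mol, which counts as about the same. By charge is meant the IAO charge. The labelled atoms are O1, N4 and O9 of the nitro group and C2 and C3 of the propene double bond: O9-C3 and O1-C2 form, O9-N4 and C3-C2 drop to single bonds, and N4-O1 is the remaining bond among them, drawn single on both sides. Signs aside, the labelled atoms bear 0.36 e less charge at the transition state than at the reactant end of the path. In every 100 steps computed alike whose labelled atoms bear over 0.10 e less charge, signs aside, at the transition state, acetonitrile in the conductor-like model lowers the barrier in 31, raises it in 32 and leaves it about the same in 37: this step belongs to the 31 with the lower barrier; in SMD acetonitrile lowers this step's barrier.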